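Exam question: by which bond changes does this molecule reach its product, and how high is the barrier on the way? The reaction as drawn is `FC(F)(F)c1cccc(C[S:9][O:4][CH2:5][C:7]#[CH:1])c1>>FC(F)(F)c1cccc(C[S@@:9]([CH:1]=[C:7]=[CH2:5])=[O:4])c1`.

S9 carries a benzyl group whose ring bears a trifluoromethyl group in the meta position, and S9 is also bonded to O4. O4 is bonded to the methylene carbon C5, C5 is joined to C7, and C7 is tied by a triple bond to the terminal carbon C1. In the product C1 is bonded to S9, O4 is a terminal oxygen on S9, and C1, C7 and C5 make up the allene chain. The new bond C1-S9 forms and C5-O4 breaks. The triple bond C1-C7 becomes a double bond in the product, and both C7-C5 and O4-S9 gain double-bond character.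

As drawn, from left to right, this step is a [2,3]-sigmatropic rearrangement of a propargylic sulfenate to an allenyl sulfoxide.

The forecaster pictured one transition state and no intermediate, and it expected the bonds to change in a single stage. The forecaster reasoned that the sulfoxide should be much more stable than the sulfenate, and it concluded that the transition state should lie early. The forecaster judged C5-O4 to be the weak, easily stretched bond, and it thought C1 should be a poor nucleophile until the triple bond had begun to shift. The forecaster concluded that C5-O4 would break before C1-S9 would close. The forecaster also expected the step to go readily, and it guessed a figure for the barrier.

What follows is electronic energy at B3LYP-D3(BJ)/def2-SVP in the gas phase wherever nothing else is named, with each barrier counted from the minimum at the reactant end of the path. Bond orders are Wiberg bond orders in the IAO basis.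

Watch C1-S9 and C5-O4 along the path: at 24% of the stretch of the path in which the bonds change the electronic energy at B3LYP-D3(BJ)/def2-SVP in the gas phase is 16.6 kcal/mol above the minimum at the reactant end of the path, with C1-S9 at 2.52 Å (bond order 0.19), C5-O4 at 1.56 Å (0.80).

Where does the transition state lie? The transition state comes at 42% of the stretch of the path in which the bonds change. The blind forecast that the transition state would be early does not hold: judged by how far the bond changes have come, the transition state is central.

How high is the barrier? The calculation gives a 21.0 kcal/mol barrier in electronic energy above the minimum at the reactant end of the path at B3LYP-D3(BJ)/def2-SVP in the gas phase. Beside it stands a 23.1 kcal/mol barrier in electronic energy above the minimum at the reactant end of the path at ωB97M-V/def2-TZVP//B3LYP-D3(BJ)/def2-SVP in the gas phase. The blind forecast of 19.0 kcal/mol for the barrier in electronic energy above the minimum at the reactant end of the path at B3LYP-D3(BJ)/def2-SVP in the gas phase was 2.0 kcal/mol too low, which counts as a hit.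

Do C1-S9 and C5-O4 change together or one after the other? C5-O4 and C1-S9 are about equally far along at the transition state. C5-O4 is half changed at 43% of the stretch of the path in which the bonds change, and C1-S9 is half changed at 46% of that stretch. As to the sequence, the blind forecast that C5-O4 would change before C1-S9 along the path stays open: the calculation does not settle it. The forecast that the path would run in one stage holds: along the path the bonds change in one stage.

Past the transition state, at C1-S9 and C5-O4, at 49% of the stretch of the path in which the bonds change the electronic energy at B3LYP-D3(BJ)/def2-SVP in the gas phase is 20.4 kcal/mol above the minimum at the reactant end of the path, with C1-S9 at 2.27 Å (bond order 0.45), C5-O4 at 1.98 Å (0.39). The point at 49% of that stretch is not the path's end: its energy stands 20.0 kcal/mol above the minimum at the product end of the path. Next comes a reaction energy in electronic energy between the minima at the two ends of the path at B3LYP-D3(BJ)/def2-SVP in the gas phase that comes to 0.4 kcal/mol. The def2-SVP basis is too small for the bonds of oxidised sulfur. B3LYP-D3(BJ)/def2-SVP puts this step's reaction energy too high: on the same geometries ωB97M-V/def2-TZVP gives -5.9 kcal/mol. In electronic energy the step is therefore downhill, not uphill.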